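`O=[c:9]1[o:5][n:3][c:2](-[c:6]2ccc(C(F)(F)F)o2)[o:1]1>>O=[C:9]=[O:5].FC(F)(F)c1cc[c:6]([N:3]=[C:2]=[O:1])o1`

`COc1cc[c:6](-[c:2]2[n:3][o:5][c:9](=O)[o:1]2)o1>>COc1cc[c:6]([N:3]=[C:2]=[O:1])o1.O=[C:9]=[O:5]`

Taken from left to right as drawn, the one reaction is a loss of carbon dioxide from a dioxazolone to an isocyanate (the Lossen type) and so is the other.

The single change between the two reactions is one group: the trifluoromethyl member carries a trifluoromethyl group where the methoxy member carries a methoxy group. The left-hand side of each reaction holds one molecule, in which a five-membered dioxazolone ring is joined by a single bond to a furan ring. Around the dioxazolone ring run O1, C2, N3, O5 and C9, and C2 carries the furan through its ring carbon C6. The right-hand side of each reaction holds two molecules: carbon dioxide, built from C9, O5 and the carbonyl oxygen on C9, and a furan that bears on C6 an isocyanate group made up of N3, C2 and O1. One new bond stands on the right-hand side: C6-N3 forms. C2-O1 rises to a double bond, and O5-C9 rises to a double bond. Three bonds are gone: C6-C2, N3-O5 and C9-O1 break. The furan oxygen is bonded to C6 and to another furan carbon, and the changed group stands on that other carbon, on the left-hand side and on the right-hand side alike. That carbon lies two bonds from C6. The group therefore sits on none of the atoms whose bonds change and next to none of them: it stands further off.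

What is compared throughout is the electronic reaction energy at B3LYP-D3(BJ)/def2-SVP; for both members the reaction energy is taken between the separate, relaxed molecules of the two sides, right-hand side less left-hand side; structures are not part of the comparison: reactants and products are the gas-phase ones in both media; lower means further towards the negative; at 1.0 kcal/mol or less apart, two reaction energies are too close to call.

In the gas phase, -45.2 kcal/mol is computed as the reaction energy of the trifluoromethyl member, -40.7 kcal/mol as that of the methoxy member: a difference of 4.5 kcal/mol, and the trifluoromethyl member lies lower.

The trifluoromethyl member's reaction energy in a conductor-like polarizable continuum model of acetonitrile amounts to -43.2 kcal/mol, the methoxy member's to -39.2 kcal/mol; the two differ by 4.0 kcal/mol, with the trifluoromethyl member the lower.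

Run the methoxy member's reaction forwards and the trifluoromethyl member's backwards, on paper: the energy of that exchange is the methoxy member's reaction energy less the trifluoromethyl member's.

From the gas phase to the conductor-like model of acetonitrile, +2.0 kcal/mol is the shift of the trifluoromethyl member's reaction energy and +1.5 kcal/mol that of the methoxy member's; the difference was +4.5 kcal/mol and becomes +4.0 kcal/mol: a change of 0.5 kcal/mol.

For 269 pairs from 190 reactions of the class, the median shift of a reaction energy is 1.1 kcal/mol in size, the median change of a difference 0.2 kcal/mol; eight in ten differences change by 0.5 kcal/mol or less; a lower member can be named in the gas phase in 104 pairs: in the conductor-like model of acetonitrile the same member is lower in 96, the other in none, and the call is too close in 8; that count includes this pair.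

Given a further pair from this class, the difference in the gas phase is kept as the estimate in the conductor-like model of acetonitrile, with 0.5 kcal/mol either way covering eight cases out of ten; the lower member stays the lower in 96 of 104 pairs that can be ranked; for a single reaction energy the median shift is 1.1 kcal/mol, two times the difference's 0.2 kcal/mol or more; the accuracy of the continuum model is not what these counts test.

This pair's own difference changes by 0.5 kcal/mol between the two settings, within the rule's 0.5 kcal/mol; the trifluoromethyl member stays the lower member, in the gas phase and in the conductor-like model of acetonitrile.

How often such an estimate holds was counted on some computed cases of the class; for further cases it may hold less often.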